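Two bonds have to break in `O=[S:2]1(=O)[CH2:5][CH:8]=[CH:6][CH:4]=[C:7](c2ncco2)[CH2:10]1>>O=[S:2]=O.c1coc([C:7](/[CH:4]=[CH:6]\[CH:8]=[CH2:5])=[CH2:10])n1`: C5-S2 and C10-S2. As drawn, from left to right, this step is a cheletropic loss of sulfur dioxide from a 2,7-dihydrothiepine 1,1-dioxide to a hexa-1,3,5-triene whose middle double bond is cis along the chain. The reactant `O=[S:2]1(=O)[CH2:5][CH:8]=[CH:6][CH:4]=[C:7](c2ncco2)[CH2:10]1` is a seven-membered ring of S2, C5, C8, C6, C4, C7 and C10, and S2 carries two oxygen atoms, each doubly bonded. The two carbon-carbon double bonds of the ring are C8-C6 and C4-C7. C5 and C10, the two carbons attached to S2, are each a methylene group; C5 is bonded to C8, and C10 to C7. An oxazole ring stands on C7, attached through the carbon between its nitrogen and its oxygen, while C4, C6 and C8 each carry one hydrogen. The product side consists of two separate molecules. One is sulfur dioxide, `O=[S:2]=O`, which holds S2 and the two oxygen atoms. The other is the open chain `[CH2:5]=[CH:8]/[CH:6]=[CH:4]\[C:7](=[CH2:10])c1ncco1`, which runs C5, C8, C6, C4, C7, C10 and has a methylene group at each end. The drawing joins no pair of atoms that stand apart in the reactant. C5-C8 rises to a double bond, C6-C4 rises to a double bond, and C7-C10 rises to a double bond. C8-C6 drops to a single bond, and C4-C7 drops to a single bond. The comparison is of electronic energies in the gas phase; a reaction energy is the difference between the separate, relaxed molecules of the two sides; the geometries come from B3LYP-D3(BJ)/def2-SVP and stay the same at both levels. For this step the calculation gives a reaction energy of 16.6 kcal/mol at B3LYP-D3(BJ)/def2-SVP and of 19.9 kcal/mol at B3LYP-D3(BJ)/def2-TZVP, a shift of +3.3 kcal/mol. For this class (137 counted steps), the median shift is +3.2 kcal/mol and eight of ten fall between +1.7 kcal/mol and +3.9 kcal/mol; this step is among those counted and lies inside that span. On a further step of the class, the reaction energy at B3LYP-D3(BJ)/def2-TZVP is estimated as the one at B3LYP-D3(BJ)/def2-SVP plus 3.2 kcal/mol, with a margin of 1.5 kcal/mol, that span's farthest reach from its median; it is the shift's spread that the margin measures: how near either level comes to the true value is another matter. This step by the rule: 16.6 kcal/mol plus 3.2 kcal/mol comes to 19.8 kcal/mol; the value computed at B3LYP-D3(BJ)/def2-TZVP is 19.9 kcal/mol; the difference, 0.1 kcal/mol, is inside the margin.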